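`CC[N:2]=[N+:1]=[N-:9].COCC[C:5]#[CH:4]>>CC[n:2]1[n:1][n:9][cH:4][c:5]1CCOC`

`C=CC[N:2]=[N+:1]=[N-:9].COCC[C:5]#[CH:4]>>C=CC[n:2]1[n:1][n:9][cH:4][c:5]1CCOC`

As drawn, from left to right, either reaction is a 1,3-dipolar cycloaddition of an azide to an alkyne.

The ethyl member and the allyl member share one alkyne and the azide unit. The alkyne has a triple bond C5-C4 at the end of its chain: C4 carries a hydrogen, and C5 carries a two-carbon chain that ends in a methyl ether. The azide is a chain of three nitrogens: N2 bears the organic group, N1 in the middle has a formal positive charge, and N9 at the end has a formal negative charge. In both members N2-C5 forms and N9-C4 forms, and no bond breaks as drawn; N2-N1, N1-N9 and C5-C4 end up as bonds of the new ring. The one group that is changed stands on N2, an atom that gains a bond: an ethyl group in the ethyl member, an allyl group in the allyl member. Each is joined to N2 through a methylene carbon; the allyl group ends in a carbon-carbon double bond, which is drawn unchanged on both sides. The products are triazoles, five-membered rings of N2, N1, N9, C4 and C5. There the ethyl or allyl group on N2 and the methoxyethyl chain on C5 stand on neighbouring ring atoms, and C4 keeps its hydrogen.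

A barrier means, for both members, the height above the separated molecules; the numbers compared are electronic energies at B3LYP-D3(BJ)/def2-SVP; no lower barrier is named where the two lie within 1.0 kcal/mol; the geometries come from the gas phase for both media. In the gas phase the barrier is 14.4 kcal/mol for the ethyl member and 13.2 kcal/mol for the allyl member, a gap of 1.2 kcal/mol with the allyl member as the lower. The ethyl member's barrier stands at 16.0 kcal/mol and the allyl member's at 14.9 kcal/mol in a conductor-like polarizable continuum model of acetonitrile; the allyl member's is the lower by 1.1 kcal/mol. Going from the gas phase to the conductor-like model of acetonitrile, the barrier of the ethyl member moves by +1.6 kcal/mol, that of the allyl member by +1.7 kcal/mol; with its sign, as the allyl member's barrier less the ethyl member's, the gap reads -1.2 kcal/mol and then -1.1 kcal/mol: a move of 0.1 kcal/mol. For the 420 pairs counted in this class, which 327 reactions make up, 2.0 kcal/mol is the median size of a barrier's move and 0.3 kcal/mol that of a gap's; eight of ten gaps move by 0.8 kcal/mol or less; where the gap is called in the gas phase, in 226 pairs, the order holds in the conductor-like model of acetonitrile in 185, turns in none and is too close to call in 41; this pair is one of those counted. Where a further pair of the class comes in, the gap in the conductor-like model of acetonitrile is estimated as the gap in the gas phase, plus or minus 0.8 kcal/mol in eight cases of ten; against a gap's 0.3 kcal/mol, a barrier's own median move is 2.0 kcal/mol: twice as much or more; the 0.8 kcal/mol comes from the spread of the gaps' moves and holds nothing of the error of the continuum model. This pair's own move of the gap, 0.1 kcal/mol, lies within the 0.8 kcal/mol of eight in ten; the order of the two holds, with the allyl member the lower in the gas phase as in the conductor-like model of acetonitrile.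

How often such an estimate holds was counted on some computed cases of the class; for further cases it may hold less often.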